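Let us begin with what the forecaster can see: the structures, the bonds that change, the level, the medium and the question, and no number from the calculation. On the board we write the step as `Fc1ccc([C:3]#[N+:7][O-:1])cc1.OC[C:4]#[CH:9]>>OC[c:4]1[o:1][n:7][c:3](-c2ccc(F)cc2)[cH:9]1`. As drawn, from left to right, this step is a 1,3-dipolar cycloaddition of a nitrile oxide to an alkyne. Partner A is `[O-:1][N+:7]#[C:3]c1ccc(F)cc1`, which bears O1, C3 and N7, and partner B is `[CH:9]#[C:4]CO`, which bears C4 and C9.

Reading the drawing, C3 carries the fluorophenyl ring, C4 carries the hydroxymethyl group, and C9 is the terminal alkyne carbon with its hydrogen. Two bonds form, C3-C9 and O1-C4, and they close a five-membered ring of O1, N7, C3, C9 and C4.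

The forecaster reasoned from the aryl group on C3 and the simple alkyne of partner B to a figure for the barrier. It expected C3-C9 to form at the terminal carbon with the better orbital match. It thought that bond would be the shorter of the two at the saddle point, and it expected O1-C4 to trail at a greater distance. The forecaster assumed a strongly exothermic step. It pictured both forming bonds still long at the saddle point, with the alkyne close to straight and the dipole close to linear. From that it concluded the transition state should lie early.

Now the calculation, and first the geometry of the saddle point. The optimised structure has a C3-C9 distance of 2.16 Å at the transition state. The forecast of 2.22 Å for C3-C9 is 0.06 Å longer than the calculated value and counts as a hit. At the oxygen end we find an O1-C4 distance of 2.48 Å. The forecast of 2.40 Å for O1-C4 is 0.08 Å shorter than the calculated value and counts as a hit. The finished ring has a C3-C9 distance of 1.43 Å at the product end of the path and an O1-C4 distance of 1.35 Å.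

Next comes the look of the saddle point, and for that we need a convention. The charges are IAO charges and the bond orders are of Wiberg's kind, in the IAO basis, at B3LYP-D3(BJ)/def2-SVP. How far have the two forming bonds come? In the calculation the saddle point carries a C3-C9 bond order of 0.29 at the transition state and an O1-C4 bond order of 0.16. C3-C9 has made 24% of its change in bond order, and O1-C4 has made 14% of its change in bond order. On average the two forming bonds stand at 19% of their change in bond order. The blind forecast that the transition state would be early holds: the saddle point is early.

Has charge moved between the partners on the way up? The computed structure places a net charge of -0.01 e on partner A at the transition state and a net charge of 0.01 e on partner B at the transition state.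

We turn to the energies. Unless something else is named, an energy here is an electronic energy with zero-point energy at M06-2X/def2-TZVP on geometries from B3LYP-D3(BJ)/def2-SVP in the gas phase and a barrier is counted from the separated molecules. Which of the two frontier gaps is the narrower one? The gap from the HOMO of partner B to the LUMO of partner A at B3LYP-D3(BJ)/def2-SVP, 5.9 eV, is smaller than the gap from the HOMO of partner A to the LUMO of partner B at B3LYP-D3(BJ)/def2-SVP, 6.9 eV. What does it cost to bring the partners into their saddle-point shapes? On the board we note 17.6 kcal/mol of electronic energy to distort partner A into its transition-state shape at B3LYP-D3(BJ)/def2-SVP in the gas phase. Beside it goes 5.6 kcal/mol of electronic energy to distort partner B into its transition-state shape at B3LYP-D3(BJ)/def2-SVP in the gas phase. Set against these stands an electronic interaction energy of -17.1 kcal/mol between the two distorted partners at the transition state at B3LYP-D3(BJ)/def2-SVP in the gas phase.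

Now the height of the climb itself. One set of structures, the saddle point and the minima on both sides as optimised at B3LYP-D3(BJ)/def2-SVP, gives a barrier in electronic energy with zero-point energy above the separated molecules in the gas phase of 6.8 kcal/mol at B3LYP-D3(BJ)/def2-SVP, 10.2 kcal/mol at B3LYP-D3(BJ)/def2-TZVP, 7.2 kcal/mol at PBE0-D3(BJ)/def2-SVP, 11.0 kcal/mol at ωB97X-D/def2-SVP and 14.7 kcal/mol at M06-2X/def2-TZVP. The blind forecast of 11.5 kcal/mol for the barrier in electronic energy with zero-point energy above the separated molecules at M06-2X/def2-TZVP//B3LYP-D3(BJ)/def2-SVP in the gas phase lies 3.2 kcal/mol under the calculated value.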